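I start at the reactant end, where every bond still stands as drawn on the left. The reaction is `CC[Se:1]C.C1CC1[C:9](=[O:6])[O:5][OH:3]>>CC[Se@:1](C)=[O:3].C1CC1[C:9]([OH:6])=[O:5]`. The step drawn here, read from left to right, is an oxidation of a selenide to the selenoxide by a peracid.

I read the left side. Se1 carries an ethyl group and a methyl group. The other partner has a three-membered carbon ring joined to C9. C9 has a double bond to O6 and a single bond to O5. O5 is joined to O3, and O3 holds H3.

Now the right side. Se1 is bonded to O3. The former H3 stands on O6. C9 keeps both oxygens, O5 and O6, and the ring is untouched. The ethyl and methyl groups stay on Se1. So two bonds form: Se1-O3 and H3-O6. Two bonds break: O3-H3 and O3-O5. O5-C9 rises to a double bond. C9-O6 drops to a single bond. O3 starts bonded to O5 and H3 and ends bonded to Se1. That is my list.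

I now fix the conventions for the numbers. What follows is electronic energy at B3LYP-D3(BJ)/def2-SVP in the gas phase, with each barrier counted from the complex of the two partners, wherever nothing else is named. Charges are IAO charges and bond orders are Wiberg bond orders in the IAO basis.

Now the atoms to watch are Se1, O3 and O5. In the calculation, 25% of the way along the stretch of the path in which the bonds change, the electronic energy at B3LYP-D3(BJ)/def2-SVP in the gas phase lies 8.9 kcal/mol above the complex of the two partners; Se1-O3 measures 2.37 Å (bond order 0.34), H3-O6 measures 1.75 Å (0.10), O3-H3 measures 0.99 Å (0.75), O3-O5 measures 1.72 Å (0.62).

Where does the transition state lie? By the calculation, the transition state lies at 29% of the stretch of the path in which the bonds change. Is it early or late? Early or late is judged here by the bond orders: on average the four forming and breaking bonds have come 21% of their way at the transition state (early under 40%, late over 60%), which makes it early; the place on the way, in per cent of the stretch, is a second measure.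

How high is the climb to it? The calculation gives a barrier of 9.0 kcal/mol in electronic energy above the complex of the two partners at B3LYP-D3(BJ)/def2-SVP in the gas phase. Beside it stands a barrier of 18.0 kcal/mol in electronic energy above the complex of the two partners at ωB97M-V/def2-TZVP//B3LYP-D3(BJ)/def2-SVP in the gas phase.

Which has come further there, Se1-O3 or O3-H3? At the transition state, Se1-O3 is further along than O3-H3. And O3-O5 against O3-H3? At the transition state, O3-O5 is further along than O3-H3.

I commit to those two comparisons and turn to the sequence. Do the bonds change together or one after the other? Along the path O3-H3 lags behind O3-O5. Along the path H3-O6 lags behind Se1-O3. The path has a single stage. Do the two bonds at H3 move as a pair? Along the path H3-O6 and O3-H3 change together.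

Now H3 is the atom to watch, on its way from O3 to O6. On the computed path, 99% of the way along the stretch of the path in which the bonds change, the electronic energy at B3LYP-D3(BJ)/def2-SVP in the gas phase lies 14.6 kcal/mol below the complex of the two partners; Se1-O3 measures 1.76 Å (bond order 1.06), H3-O6 measures 1.10 Å (0.60), O3-H3 measures 1.45 Å (0.26), O3-O5 measures 2.38 Å (0.03). The path goes on beyond the point at 99% of that stretch: the energy there is still 24.8 kcal/mol above the minimum at the product end of the path. The step has a reaction energy that comes to -39.4 kcal/mol in electronic energy between the minima at the two ends of the path at B3LYP-D3(BJ)/def2-SVP in the gas phase.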